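The frontier orbitals of the two molecules in `C[Si](C)(C)[CH:3]=[N+:7]=[N-:9].C[C:6]#[C:1]C=O>>C[Si](C)(C)[C@@H:3]1[N:7]=[N:9][C:1](C=O)=[C:6]1C` are the place to begin. Partner A is `C[Si](C)(C)[CH:3]=[N+:7]=[N-:9]`, which bears C3, N7 and N9, and partner B is `C[C:6]#[C:1]C=O`, which bears C1 and C6. Before any orbital energy, a convention: what follows is electronic energy with zero-point energy at B3LYP-D3(BJ)/def2-SVP in the gas phase, with each barrier counted from the separated molecules, wherever nothing else is named. The calculation finds the HOMO of partner A at -5.9 eV and the LUMO of partner A at -1.1 eV. Across from them stand the HOMO of partner B at -7.4 eV and the LUMO of partner B at -1.8 eV. Which filled orbital faces the closer empty one? The gap from the HOMO of partner B to the LUMO of partner A, 6.3 eV, is larger than the gap from the HOMO of partner A to the LUMO of partner B, 4.1 eV.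

As drawn, from left to right, this step is a 1,3-dipolar cycloaddition of a diazo compound to an alkyne.

Now the drawn structures. C3 carries a hydrogen and the trimethylsilyl group and is bonded to N7, and N7 is bonded to the end atom N9. In the other molecule, C6 carries the methyl group, C1 carries the aldehyde group, and these two carbons share a triple bond. Two bonds form, C3-C6 and N9-C1, and the drawn product has a ring of five atoms. C3-N7 drops to a single bond, and C6-C1 goes from triple to double. Do the two new bonds move at one pace, or does one of them start first? Does the path pass through a stop on the way?

How far apart are the reacting atoms at the transition state? The optimised structure has lengths of 1.99 Å for C3-C6 and 2.64 Å for N9-C1 at the transition state. Set beside these are C3-C6 at 1.47 Å at the product end of the path and N9-C1 at 1.41 Å.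

Lengths are one measure and bond orders another. The charges are IAO charges and the bond orders are of Wiberg's kind, in the IAO basis. How far has each new bond come? C3-C6 has covered 41% of the way to its product bond order at the transition state, and N9-C1 has covered 15% of the way to its product bond order. And the bonds that give up order? At this saddle point the calculation has a bond order of 1.27 for C3-N7 and a bond order of 2.32 for C6-C1.

In what sequence do the changes run? Along the path C3-C6 changes before N9-C1, and along the path the bonds change in one stage. Where between the two ends does this point lie? The two forming bonds have made 28% of their change in bond order on average at the transition state, and this is an early transition state.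

Which partner gives electrons on the way there? Partner A has given up 0.26 e of charge at the transition state, and partner B has taken up 0.26 e of charge at the transition state.

How high is the climb to this point? The calculation arrives at a 10.8 kcal/mol barrier above the separated molecules, in electronic energy with zero-point energy at B3LYP-D3(BJ)/def2-SVP in the gas phase.

What does it cost, in electronic energy, to bend each partner into shape, and what comes back from their contact? The 16.7 kcal/mol of electronic energy to distort partner A, the 13.3 kcal/mol of electronic energy to distort partner B and the electronic interaction energy of -20.9 kcal/mol between them add up to the barrier of 9.1 kcal/mol in electronic energy above the separated molecules at B3LYP-D3(BJ)/def2-SVP in the gas phase.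

Where does the step end? The path closes with a -54.7 kcal/mol reaction energy between the separate, relaxed molecules of the two sides, in electronic energy with zero-point energy at B3LYP-D3(BJ)/def2-SVP in the gas phase.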